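The groups on and next to the reacting atoms can be read from the drawing of the step: `Fc1ccccc1-c1cc[n:2]cc1.[CH2:8]1[O:9][O:1]1>>Fc1ccccc1-c1cc[n+:2]([O-:9])cc1.[CH2:8]=[O:1]`. The step drawn here, read from left to right, is an oxidation of a pyridine at nitrogen to its N-oxide by a dioxirane. The pyridine `Fc1ccccc1-c1cc[n:2]cc1` is a six-membered ring with N2 as its one ring nitrogen. N2 carries no substituent and no hydrogen, and its two neighbours in the ring are carbons, each with one hydrogen. The carbon opposite N2 carries a second six-membered ring, a benzene ring joined through a carbon-carbon single bond, and this aryl group bears a fluorine on the carbon next to the point of attachment. Between that aryl group and N2 lie three ring bonds on either side. The dioxirane `[CH2:8]1[O:9][O:1]1` is a three-membered ring of C8, O9 and O1. C8 is a methylene carbon with two hydrogens, while O9 and O1 are each bonded to C8 and to one another and bear no further group. In the step, O9 is the oxygen that passes to the pyridine. The new bond N2-O9 forms between the ring nitrogen and this oxygen. The bond O9-O1 breaks and the bond O9-C8 breaks, so the three-membered ring opens. The bond O1-C8 rises to a double bond. In the products, N2 now bears a formal positive charge and O9, bonded to N2 alone, a formal negative charge, while O1 and C8 have become formaldehyde, `C=O`. In this class two molecules meet at the saddle point; its barriers here are measured from the separated molecules, at B3LYP-D3(BJ)/def2-SVP, on that level's own geometries and harmonic frequencies, each gas ideal at 1 atm, 298.15 K. Zero-point energy, thermal enthalpy and entropy all change on the way up; the first two changes, and minus the temperature times the third, make the electronic barrier a free energy of activation. For this step the calculation gives 9.7 kcal/mol in electronic energy and 20.0 kcal/mol in free energy: its correction is +10.3 kcal/mol. Taken alone the entropy term amounts to +10.4 kcal/mol; joining two freely moving molecules into one unit at the saddle point trades translation and rotation for vibration. The median of the corrections over 33 counted steps of this class is +11.9 kcal/mol; between +9.9 kcal/mol and +12.5 kcal/mol lie four of five; the step told here lies inside that range. Adding 11.9 kcal/mol to the electronic barrier of each of these steps gave the one in free energy to within 2.0 kcal/mol in at least four cases in five: the margin to keep. 9.7 kcal/mol plus 11.9 kcal/mol makes 21.6 kcal/mol; computed: 20.0 kcal/mol; the gap, 1.6 kcal/mol, lies inside the margin.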